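Start with what sits where in the drawings. The nitrone `C/[N+:9]([O-:3])=[CH:8]/c1ccc(F)cc1` has its reacting atoms in a row: O3 on N9, and N9 doubly bonded to C8. N9 carries a methyl group and a formal positive charge, and O3 carries a formal negative charge. C8 carries one hydrogen and the fluorophenyl ring. The alkyne `C[C:1]#[C:7]C(F)(F)F` has its triple bond between C1 and C7. C1 carries a methyl group, and C7 carries the trifluoromethyl group. So the two ends of the nitrone are O3 and C8, the two ends of the alkyne are C1 and C7, and each end of one can meet either end of the other.

That gives a fork with two rings at its ends. On path 2, C8-C7 forms and O3-C1 forms: `C/[N+:9]([O-:3])=[CH:8]/c1ccc(F)cc1.C[C:1]#[C:7]C(F)(F)F>>C[N:9]1[O:3][C:1](C)=[C:7](C(F)(F)F)[C@H:8]1c1ccc(F)cc1`. On path 1, C8-C1 forms and O3-C7 forms: `C/[N+:9]([O-:3])=[CH:8]/c1ccc(F)cc1.C[C:1]#[C:7]C(F)(F)F>>C[N:9]1[O:3][C:7](C(F)(F)F)=[C:1](C)[C@@H:8]1c1ccc(F)cc1`. Each path makes two new bonds and closes a ring of five atoms. The products are `C[C:1]1=[C:7](C(F)(F)F)[C@@H:8](c2ccc(F)cc2)[N:9](C)[O:3]1` from path 2 and `C[C:1]1=[C:7](C(F)(F)F)[O:3][N:9](C)[C@H:8]1c1ccc(F)cc1` from path 1. In either ring C8-N9 drops to a single bond and the triple bond between C1 and C7 is left as a double bond.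

From the structures alone the forecaster expected a dipole adding to a modestly electron-poor alkyne. It reasoned that O3 would be the nucleophilic end of the nitrone. The forecaster thought that the trifluoromethyl group would polarize the empty orbital of the alkyne and put its larger lobe on C1. That should send O3 to C1 and C8 to C7, the bonds of path 2. The forecaster argued that a bond between C8 with its aryl ring and C7 with its trifluoromethyl group would carry a penalty that path 1 would avoid. The forecaster judged that path 2 would have the lower barrier, and that the orbital effect would outweigh the penalty only narrowly.

What follows is electronic energy at ωB97M-V/def2-TZVP on geometries from B3LYP-D3(BJ)/def2-SVP in the gas phase, with each barrier counted from the separated molecules, wherever nothing else is named. The blind forecast that path 2 would have the lower barrier holds: the barrier in electronic energy above the separated molecules at ωB97M-V/def2-TZVP//B3LYP-D3(BJ)/def2-SVP in the gas phase on path 1, 13.4 kcal/mol, is higher than that on path 2, 9.9 kcal/mol. On the size of the gap, the blind forecast of 1.5 kcal/mol for the gap by which path 2 would lie below the other, both barriers taken in electronic energy above the separated molecules at ωB97M-V/def2-TZVP//B3LYP-D3(BJ)/def2-SVP in the gas phase, came out 2.0 kcal/mol too small, which counts as a hit. Path 2 is favoured over path 1, of the paths computed, and the barrier in electronic energy above the separated molecules at ωB97M-V/def2-TZVP//B3LYP-D3(BJ)/def2-SVP in the gas phase of path 1 lies 3.5 kcal/mol above that of path 2.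

The next question is what separates the two transition states. The bond orders are of Wiberg's kind, in the IAO basis and the charges are IAO charges, at B3LYP-D3(BJ)/def2-SVP. As for position, the transition state is early in both paths. The two paths are about the same in the mean share of their change in bond order that the two forming bonds have made, the charge on C8 and the synchronicity, all at the transition state. Looking at one ring closure alone, at the transition state of path 2, O3-C1 and C8-C7 are about equally far along.

The charges come next, atom by atom. O3 is the atom that bonds to the alkyne on both paths, and the charge on O3 at the transition state of path 2, -0.43 e, is more negative than that at the transition state of path 1, -0.40 e. The alkyne carbons carry the groups that mark the fork, and they hold -0.20 e on C7 at the transition state of path 2 and 0.09 e on C1. The same two carbons carry -0.07 e on C7 at the transition state of path 1 and -0.05 e on C1.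

Beyond the saddle points lie the two rings as drawn. The ring from path 2 has the trifluoromethyl group on the ring carbon next to C8 and the methyl group on the ring carbon bonded to O3, and the ring from path 1 has these two groups the other way round. The reaction energy in electronic energy between the separate, relaxed molecules of the two sides at ωB97M-V/def2-TZVP//B3LYP-D3(BJ)/def2-SVP in the gas phase on path 1, -46.3 kcal/mol, is higher than that on path 2, -53.1 kcal/mol. Beside the first pair of barriers stands a second pair, and the barrier in electronic energy above the separated molecules at B3LYP-D3(BJ)/def2-SVP in the gas phase on path 2, 5.7 kcal/mol, is lower than that on path 1, 9.2 kcal/mol.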